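`[CoH:4]<-1(<-[P:5](c2ccccc2)(c2ccccc2)c2ccccc2)(<-[C-]#[O+])(<-[C-:6]#[O+])<-[CH2:3]=[CH:1]1Cc1ccc(OC(=O)COc2ccccc2)c(OC)c1`

Our organic partner is a terminal alkene, C1-C3, held side-on by cobalt Co4; C1 carries a benzyl group whose ring bears a methoxy group and a phenoxyacetate ester. Let us put the whole step on the board: `[CoH:4]<-1(<-[P:5](c2ccccc2)(c2ccccc2)c2ccccc2)(<-[C-]#[O+])(<-[C-:6]#[O+])<-[CH2:3]=[CH:1]1Cc1ccc(OC(=O)COc2ccccc2)c(OC)c1>>[Co:4](<-[P:5](c1ccccc1)(c1ccccc1)c1ccccc1)(<-[C-:6]#[O+])(<-[C-]#[O+])[C@H:1]([CH3:3])Cc1ccc(c(OC)c1)OC(COc1ccccc1)=O`. An arrow in the drawing shows a ligand atom that lends electrons to the metal, and arrows from neighbouring carbons stand for one side-on hold. The source of geometries and energies is OrbMol v2 (a neural network potential); OrbMol v2 approximates ωB97M-V/def2-TZVPD, and a small network trained at that level on similar steps corrected both geometries and energies. H4 sits directly on Co4, and C3 is the terminal carbon of the alkene. In kind, the step is an insertion of an alkene into a cobalt-hydrogen bond that gives the branched alkyl. At the start Co4 holds triphenylphosphine and two carbon monoxide ligands. C3-H4 forms while Co4-H4 and Co4-C3 turn into an agostic contact.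

The drawing leaves several things open, and we ask them in turn. Which spin state do we give the complex? The complex was taken as a singlet at all three points. Which arrangements of the ligands around cobalt do we compute? One arrangement of the ligands was computed. Does anything else in the molecule, the ester for instance, enter our survey? No other reactive group of the molecule was examined. Does the alkene have to turn before H4 can reach C3? At the start the alkene is already lined up with the bond from Co4 to H4. Where does P5 stand against H4, and does it keep that place? On Co4, P5 starts opposite H4, and at the end it still stands opposite H4. What happens between the metal and the new methyl group at the end? At the end H4 and C3 are held by Co4 in an agostic contact that is not drawn.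

Now the shape along the path, starting with the hydrogen in transit. C3-H4 is 1.62 Å in the transition structure and 1.23 Å in the product form. In the reactant form Co4-H4 is 1.47 Å, at the saddle point 1.49 Å, in the product form 1.62 Å. Next comes the metal's hold on the alkene carbons. Co4-C3 goes from 2.21 Å through 2.13 Å at the saddle point to 2.14 Å. At the transition state Co4-C1 is 2.09 Å, in the product form 1.98 Å. C1-C3 is 1.36 Å in the reactant form, 1.40 Å in the transition structure and 1.46 Å in the product form. The angle C1-Co4-H4 measures 88° at the saddle point. The other ligands on cobalt finish the picture. Co4-P5 reads 2.18 Å at the saddle point, against 2.21 Å in the reactant form and 2.15 Å in the product form. Co4-C6 passes from 1.77 Å in the reactant form to 1.79 Å at the transition state and to 1.82 Å in the product form.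

Now we turn to the energies. Counting starts at the first minimum, in gas-phase electronic energy. The path crosses a saddle point 2.7 kcal/mol above the start. The path was traced from one starting conformer. The end lies at -0.3 kcal/mol against the start, which counts as level. One barrier of the step, forward or back, lies near the error of the method. The electronic energies include no zero-point energy, and a hydrogen moves in this step. Which carbon ends on cobalt was set by the drawing and not found by the calculation.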